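Start with the bonds. In `N[c:2]1[n:4][n:5][nH][c:3]1N>>N[C:2]1=[N:4][N:5]2N[C:3]21N` one new bond, C3-N5, forms across a five-membered ring, and at the transition state it closes both a ring of three atoms, through the spectator NH, and the larger ring of the reacting atoms C2, C3, N5 and N4. The drawn product has a double bond at C2-N4. That is what the drawing tells; everything else has to be asked.

What is changed between the two reactions? The amino member starts from `N[c:2]1[n:4][n:5][nH][c:3]1N`, the hydroxy member from `N[c:2]1[n:4][n:5][nH][c:3]1O`. The varied group stands on C3, an atom that takes on a new bond in this step. The second amino group, on C2, stays in both.

Three questions are open. How high is each barrier? What charge sits on the two atoms that join? Where does the step end in each case?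

An energy needs its convention before it means anything: the level is ωB97M-V/def2-TZVP//B3LYP-D3(BJ)/def2-SVP in the gas phase and the energies are given in electronic energy, unless something else is named; a barrier is counted from the minimum at the reactant end of the path. With that settled, going from the amino member to the hydroxy member raises the barrier in electronic energy above the minimum at the reactant end of the path at ωB97M-V/def2-TZVP//B3LYP-D3(BJ)/def2-SVP in the gas phase by 4.9 kcal/mol, from 89.2 kcal/mol to 94.1 kcal/mol.

Now the transition states, one atom at a time. A charge also needs a definition: by bond order is meant the Wiberg bond order in the IAO basis, by charge the IAO charge, at B3LYP-D3(BJ)/def2-SVP. The group stands on C3. That atom is the one to ask about at the outset, and the computed answer is that the charge on C3 at the transition state of the hydroxy member, 0.40 e, is more positive than that at the transition state of the amino member, 0.30 e. Its partner in the new bond is N5, which carries no varied group of its own. There the charge on N5 at the transition state of the amino member, -0.34 e, is more negative than that at the transition state of the hydroxy member, -0.30 e.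

Where along the path does each saddle point lie? According to the calculation, the transition state is early in both members.

What about the far end of the path, the bicyclic products `NC1=NN2NC12N` and `NC1=NN2NC12O`? For these, the reaction energy in electronic energy between the minima at the two ends of the path at ωB97M-V/def2-TZVP//B3LYP-D3(BJ)/def2-SVP in the gas phase for the amino member, 64.2 kcal/mol, and that for the hydroxy member, 63.7 kcal/mol, are about the same.

One check remains for a sceptic: what do the barriers look like when the energy is taken at the level of the geometries themselves? The amino member has a 92.4 kcal/mol barrier in electronic energy above the minimum at the reactant end of the path at B3LYP-D3(BJ)/def2-SVP in the gas phase for the amino member. The hydroxy member has a 97.5 kcal/mol barrier in electronic energy above the minimum at the reactant end of the path at B3LYP-D3(BJ)/def2-SVP in the gas phase for the hydroxy member.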